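Look at the reactant, `N#Cc1ccc[c:6]([N+:2]#[C-:7])c1`, before anything else. You see a benzene ring of six carbons that carries two groups. One is a cyano group, joined to the ring through its carbon. The other is an isocyano group, joined through nitrogen: ring carbon C6 holds N2, and N2 holds the terminal carbon C7. N2 is drawn with a positive formal charge and C7 with a negative one. The two groups sit on ring carbons with one ring carbon between them.

Now look at the product, `N#Cc1ccc[c:6]([C:7]#[N:2])c1`. What has changed? The cyano group that was there from the start is untouched. At C6 the two-atom unit has turned round. C6-N2 breaks, and C6-C7 forms. The link between N2 and C7 is drawn triple on both sides, and the formal charges are gone. You end with two cyano groups on one ring.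

So the whole step is one molecule rearranging itself, with C6 as the pivot. How high is the saddle point between these two minima? And how does that number depend on the level that is asked? To talk about energies you need a convention, and here it is: energies are given in electronic energy at B3LYP-D3(BJ)/def2-SVP in the gas phase, unless something else is named, and a barrier is counted from the reactant at its lowest located minimum.

Start with the level of the geometry. For the climb to the saddle point the computation yields a barrier of 42.4 kcal/mol in electronic energy above the reactant at its lowest located minimum at B3LYP-D3(BJ)/def2-SVP in the gas phase. What lies on the other side? The calculation finds a reaction energy of -19.0 kcal/mol in electronic energy between the separate, relaxed molecules of the two sides at B3LYP-D3(BJ)/def2-SVP in the gas phase.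

Every further level is a single point on these optimised structures. Take the closest relative in name to begin with. It returns a barrier of 42.1 kcal/mol in electronic energy above the reactant at its lowest located minimum at B3LYP/def2-SVP//B3LYP-D3(BJ)/def2-SVP in the gas phase. Set against the geometry's own level, in electronic energy in the gas phase, the change from B3LYP-D3(BJ)/def2-SVP to B3LYP/def2-SVP//B3LYP-D3(BJ)/def2-SVP moves the barrier, counted from the reactant at its lowest located minimum, by 0.3 kcal/mol, which counts as about the same.

Next comes a level with another name altogether. What does it say of the climb? You get a barrier of 37.5 kcal/mol in electronic energy above the reactant at its lowest located minimum at M06-2X/6-311+G(d,p)//B3LYP-D3(BJ)/def2-SVP in the gas phase. As for the shift, in electronic energy in the gas phase, the change from B3LYP-D3(BJ)/def2-SVP to M06-2X/6-311+G(d,p)//B3LYP-D3(BJ)/def2-SVP lowers the barrier, counted from the reactant at its lowest located minimum, by 4.9 kcal/mol. For the two sides this level has a reaction energy of -19.4 kcal/mol in electronic energy between the separate, relaxed molecules of the two sides at M06-2X/6-311+G(d,p)//B3LYP-D3(BJ)/def2-SVP in the gas phase.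

One level remains. Its answer for the saddle point is a barrier of 38.1 kcal/mol in electronic energy above the reactant at its lowest located minimum at M06-2X/def2-TZVP//B3LYP-D3(BJ)/def2-SVP in the gas phase. Between the two minima it puts a reaction energy of -18.9 kcal/mol in electronic energy between the separate, relaxed molecules of the two sides at M06-2X/def2-TZVP//B3LYP-D3(BJ)/def2-SVP in the gas phase. And the shift against the geometry's own level? Here, in electronic energy in the gas phase, the change from B3LYP-D3(BJ)/def2-SVP to M06-2X/def2-TZVP//B3LYP-D3(BJ)/def2-SVP lowers the barrier, counted from the reactant at its lowest located minimum, by 4.3 kcal/mol.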